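`C[NH:8][C:5](=[O:4])[CH:6]=[C:3](O)O`

Student: If I quote a barrier for this amine shift, how does the number depend on the level it was obtained at?

Tutor: Start with the bonds. N8-C3 forms and N8-C5 breaks, and that is the whole of the making and breaking. Look at the reactant `C[NH:8][C:5](=[O:4])[CH:6]=[C:3](O)O`. The methylamino nitrogen N8 is attached to the carbonyl carbon C5, which carries O4. C5 is joined to C6, and C6 is double-bonded to C3, the carbon with two hydroxyl groups. In the product `C[NH:8][C:3](O)(O)[CH:6]=[C:5]=[O:4]` the nitrogen stands on C3, which now bears four single bonds. C3-C6 drops to a single bond, and C5-C6 rises to a double bond. C5 is then left with two double bonds, one to C6 and one to O4.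

So the nitrogen travels from one end of a three-carbon chain to the other end. At the saddle point N8, C5, C6 and C3 form a ring of four atoms, while O4 lies outside it, at the end of the changing bond C5-O4.

What does such a shift cost, and what does each level say about it? Before any energy, the convention: the level is B3LYP-D3(BJ)/def2-SVP in the gas phase and the energies are given in electronic energy, unless something else is named; a barrier is counted from the minimum at the reactant end of the path. The saddle point and the minima on both sides were optimised there, and every other level is a single point on those structures.

For the step itself the calculation finds a barrier in electronic energy above the minimum at the reactant end of the path at B3LYP-D3(BJ)/def2-SVP in the gas phase that comes to 46.2 kcal/mol. The two ends of the path are separated by a 30.9 kcal/mol reaction energy in electronic energy between the minima at the two ends of the path at B3LYP-D3(BJ)/def2-SVP in the gas phase.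

Now turn to the other levels, one by one. The next one has a barrier in electronic energy above the minimum at the reactant end of the path at B3LYP/def2-SVP//B3LYP-D3(BJ)/def2-SVP in the gas phase that comes to 46.8 kcal/mol. Between these two, at B3LYP-D3(BJ)/def2-SVP, in electronic energy, the D3(BJ) dispersion term moves the barrier, counted from the minimum at the reactant end of the path, by 0.6 kcal/mol, which counts as about the same.

Next come the two levels with the triple-zeta basis set. One of them yields a barrier in electronic energy above the minimum at the reactant end of the path at M06-2X/def2-TZVP//B3LYP-D3(BJ)/def2-SVP in the gas phase that comes to 46.5 kcal/mol, and beside it stands a 25.4 kcal/mol reaction energy in electronic energy between the minima at the two ends of the path at M06-2X/def2-TZVP//B3LYP-D3(BJ)/def2-SVP in the gas phase. Set against the level of the geometry, in electronic energy in the gas phase, the change from B3LYP-D3(BJ)/def2-SVP to M06-2X/def2-TZVP//B3LYP-D3(BJ)/def2-SVP moves the barrier, counted from the minimum at the reactant end of the path, by 0.2 kcal/mol, which counts as about the same.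

The other one returns a barrier in electronic energy above the minimum at the reactant end of the path at ωB97M-V/def2-TZVP//B3LYP-D3(BJ)/def2-SVP in the gas phase that comes to 44.5 kcal/mol, along with a 25.1 kcal/mol reaction energy in electronic energy between the minima at the two ends of the path at ωB97M-V/def2-TZVP//B3LYP-D3(BJ)/def2-SVP in the gas phase. For this last pair of levels, in electronic energy in the gas phase, the change from B3LYP-D3(BJ)/def2-SVP to ωB97M-V/def2-TZVP//B3LYP-D3(BJ)/def2-SVP lowers the barrier, counted from the minimum at the reactant end of the path, by 1.8 kcal/mol.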